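`[Rh+2:2]<-1<-2<-3<-4(<-[n:4]5c(nnc(c5C)CCC)-c5[cH:3]cccn5)(<-[cH]5[cH]4[cH]1[cH]3[cH-]52)[O:6]C(C(C)(C)C)=[O:5]`

The groups next to the metal Rh2 appear in this step: `[Rh+2:2]<-1<-2<-3<-4(<-[n:4]5c(nnc(c5C)CCC)-c5[cH:3]cccn5)(<-[cH]5[cH]4[cH]1[cH]3[cH-]52)[O:6]C(C(C)(C)C)=[O:5]>>[Rh+2:2]<-1<-2<-3<-45(<-[cH]6[cH]4[cH]1[cH-]3[cH]62)(<-[n:4]1c(c(nnc1-c1nccc[c:3]51)CCC)C)<-[O:6]=C(C(C)(C)C)[OH:5]`

At the start Rh2 bears cyclopentadienyl and pivalate, and a triazine nitrogen, N4, also sits on the metal, while the pyridine ring attached to that triazine carries C3 and H3. The step is a carbon-hydrogen cleavage at rhodium in which a bound carboxylate takes the hydrogen. As drawn, Rh2-C3 and H3-O5 form, and C3-H3 breaks. At the start C3 touches Rh2, a contact that is not drawn. OrbMol v2 (a neural network potential) supplied geometries and energies.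

A blind forecast came first, made from a note on the starting form, the drawing and the kind of step, with no number in view. The forecaster took the cationic metal with its unsubstituted cyclopentadienyl ring for a strong electrophile, one that would hold C3 firmly and acidify H3. It reasoned that the free oxygen O5 of the singly attached pivalate stood ready to take the proton, and that the alkyl group made the carboxylate a good base. With N4 already on the metal and C3 touching it, little reorganisation seemed needed; the main costs lay in twisting the two heteroaryl rings towards coplanarity and pressing the methyl group beside N4 against the cyclopentadienyl ring and the pivalate. The electron-poor pyridine ring appeared to acidify H3 further while weakening C3 as a donor, and its nitrogen, on the far side, seemed to offer little help. The forecaster therefore settled on a modest barrier and a fairly synchronous saddle point, with the carbon-metal bond almost formed and C3-H3 stretched well beyond a normal bond yet still shorter than the forming H3-O5 bond. It judged the step mildly downhill, the strong metal-aryl bond, the chelate and the acid held through O6 roughly balancing the lost ionic attraction between metal and carboxylate in the gas-phase cation.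

The system carries a single positive charge in all, and no counterion was included. OrbMol v2 imitates ωB97M-V/def2-TZVPD; a small network trained at this level on like steps corrected its electronic energies. The start is the form with one carboxylate arm free, and the cost of reaching it from the chelate is left out. Numbers mean gas-phase electronic energy, counted from the first minimum. The computation returns a saddle point 8.3 kcal/mol above the start. The path was traced from a single initial conformer. The end lies 12.4 kcal/mol below the start. The forecast of 10.5 kcal/mol for the barrier was 2.2 kcal/mol too high. The forecast of -3.5 kcal/mol for end minus start proved 8.9 kcal/mol too high.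

In the starting form Rh2-C3 is 2.48 Å, at the top of the barrier 2.21 Å, in the final form 2.02 Å. On Rh2-C3 in the transition structure the forecaster said 2.16 Å, which is 0.05 Å too short. In the starting form C3-H3 is 1.08 Å, at the top of the barrier 1.26 Å. The guess for C3-H3 at the transition state, 1.36 Å, ended up 0.10 Å too long. H3-O5 runs from 1.41 Å at the top of the barrier to 0.98 Å in the final form. At the top of the barrier the angle C3-H3-O5 comes to 165°, and the angle O6-Rh2-C3 is 101° at the top of the barrier. The angle N4-Rh2-C3 is 78° at the top of the barrier and 79° in the final form. Rh2-N4 stands at 2.11 Å at the top of the barrier, against 2.11 Å in the starting form and 2.10 Å in the final form, and Rh2-O6 measures 2.06 Å at the top of the barrier, against 2.02 Å in the starting form and 2.13 Å in the final form. Electronic energies hold no zero-point energy, and a hydrogen moves in this step.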